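`CC(C)/[CH:5]=[S+:6]/[O-:8].CC/[CH:1]=[CH:9]\C>>CC[C@@H:1]1[C@H:5](C(C)C)[S:6][O:8][C@@H:9]1C`

`CC(C)/[CH:5]=[S+:6]/[O-:8].C/[CH:9]=[CH:1]\c1ccco1>>CC(C)[C@H:5]1[S:6][O:8][C@@H:9](C)[C@H:1]1c1ccco1`

The two reactions drawn here belong to one class: read from left to right, each is a 1,3-dipolar cycloaddition of a sulfine (a thiocarbonyl oxide) to an alkene.

The ethyl member and the 2-furyl member start from the same sulfine: an isopropyl group on C5, C5 double-bonded to the positively charged S6, and S6 carrying the negatively charged O8. The partner in each is an alkene with a C1-C9 double bond, a methyl group on C9, and the group on C1 drawn cis to that methyl. In both reactions two bonds form: C5-C1 joins the carbon end of the sulfine to the alkene, and O8-C9 joins its oxygen end to the other alkene carbon. C5-S6 drops to a single bond, and C1-C9 drops to a single bond. The formal charges on S6 and O8 are gone in the products. The one change lies on C1: the ethyl member has an ethyl group there, and the 2-furyl member has a furan ring joined through the carbon next to its ring oxygen. C1 is itself a reacting atom, the one that takes on the new bond to C5, and the changed group sits directly on it. Each product is a saturated five-membered ring running C1, C5, S6, O8, C9, with the three groups still on their carbons.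

Gaps of 1.0 kcal/mol or less are left uncalled; the kind of energy and the medium stay the same throughout: electronic energy, in the gas phase; the two barriers have one kind of zero: the separated molecules; no structure is optimised anew for either level: the geometries are those of B3LYP-D3(BJ)/def2-SVP.

At M06-2X/def2-TZVP, the ethyl member has a barrier of 19.6 kcal/mol and the 2-furyl member one of 18.2 kcal/mol; between the two lies a gap of 1.4 kcal/mol, the 2-furyl member being the lower.

At ωB97M-V/def2-TZVP one finds a barrier of 20.0 kcal/mol for the ethyl member and of 18.2 kcal/mol for the 2-furyl member, a gap of 1.8 kcal/mol with the 2-furyl member as the lower.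

The ethyl member's barrier moves by +0.4 kcal/mol from M06-2X/def2-TZVP to ωB97M-V/def2-TZVP, the 2-furyl member's by 0.0 kcal/mol; the gap between the two, counted as the 2-furyl member's barrier less the ethyl member's, changes from -1.4 kcal/mol to -1.8 kcal/mol, by 0.4 kcal/mol.

With 481 pairs of 378 reactions of this class counted, a barrier's move has a median size of 0.3 kcal/mol, a gap's move one of 0.2 kcal/mol, and eight of ten gaps move by no more than 0.4 kcal/mol; where the gap is called at M06-2X/def2-TZVP, in 337 pairs, the order holds at ωB97M-V/def2-TZVP in 320, turns in none and is too close to call in 17; this pair is among those counted.

Where a further pair of the class comes in, what the gap is at M06-2X/def2-TZVP serves as the estimate at ωB97M-V/def2-TZVP, and 0.4 kcal/mol is what eight of ten keep within; the barriers themselves move somewhat further: 0.3 kcal/mol in the median against 0.2 kcal/mol, less than twice as far; what is counted is how the change of level carries through a pair, not the error of either level.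

The gap of this pair moves by 0.4 kcal/mol, which lies within the 0.4 kcal/mol of eight in ten; the pair's order holds: the 2-furyl member has the lower barrier at M06-2X/def2-TZVP and at ωB97M-V/def2-TZVP.

How often such an estimate holds was counted on some computed cases of the class; for further cases it may hold less often.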